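The case turns on one position. In `C[N:2]([CH:3]=[O:8])[SiH:6](C)C>>C/[N:2]=[CH:3]/[O:8][SiH:6](C)C` N2 bears a methyl group and the dimethylsilyl group, whose silicon is Si6, and C3 stands between N2 and O8 with a hydrogen as its third neighbour. As drawn, the silyl group moves from nitrogen to oxygen. Si6-O8 forms and Si6-N2 breaks. N2-C3 rises to a double bond and C3-O8 drops to a single bond. The second member, `C[N:2]([C:3](=[O:8])c1ccc(Br)cc1)[SiH:6](C)C`, carries a 4-bromophenyl ring on C3 in place of that hydrogen and is otherwise the same. C3 stands next to both N2 and O8, the atoms that exchange a bond with silicon, and no bond to C3 forms or breaks as drawn.

From the structures alone, the forecaster expected the 4-bromophenyl member to have the lower barrier. It reasoned that the transition state would spread negative charge over nitrogen and oxygen. The forecaster argued that a conjugating ring on C3 could accept some of that charge (a mistake, since conjugation shares that charge between N2 and O8 and does not carry it into a ring on the middle carbon) and would also support the emerging carbon-nitrogen double bond. The reactant amide should gain some conjugation as well. The forecaster judged that gain to be smaller than the stabilisation of the transition state. The margin should stay limited with the ring one atom removed from the atoms that exchange bonds to silicon.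

The level is ωB97M-V/def2-TZVP//B3LYP-D3(BJ)/def2-SVP in the gas phase and the energies are given in electronic energy, unless something else is named; a barrier is counted from the reactant at its lowest located minimum. The blind forecast that the 4-bromophenyl member would have the lower barrier holds: the barrier in electronic energy above the reactant at its lowest located minimum at ωB97M-V/def2-TZVP//B3LYP-D3(BJ)/def2-SVP in the gas phase for the 4-bromophenyl member, 12.7 kcal/mol, is lower than that for the hydrogen member, 17.6 kcal/mol. On the size of the gap, the blind forecast of 1.5 kcal/mol for the gap by which the 4-bromophenyl member would lie below the other, both barriers taken in electronic energy above the reactant at its lowest located minimum at ωB97M-V/def2-TZVP//B3LYP-D3(BJ)/def2-SVP in the gas phase, came out 3.4 kcal/mol too small. Set side by side, the barrier in electronic energy above the reactant at its lowest located minimum at ωB97M-V/def2-TZVP//B3LYP-D3(BJ)/def2-SVP in the gas phase of the 4-bromophenyl member lies 4.9 kcal/mol below that of the hydrogen member.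

What can be said of the two transition states? By bond order is meant the Wiberg bond order in the IAO basis, by charge the IAO charge, at B3LYP-D3(BJ)/def2-SVP. The transition state is central in both members. The next question concerns the bonds to silicon, Si6-O8 and Si6-N2. How far has each of them come in the two members, and what charge do Si6 and N2 carry? The two members are about the same in the share of its change in bond order that Si6-O8 has made, the share of its change in bond order that Si6-N2 has made, the charge on Si6 and the charge on N2, all at the transition state. For O8 the calculation has -0.51 e on O8 at the transition state of the hydrogen member, beside -0.53 e on O8 at the transition state of the 4-bromophenyl member.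

Where does the step end? The reaction energy in electronic energy between the separate, relaxed molecules of the two sides at ωB97M-V/def2-TZVP//B3LYP-D3(BJ)/def2-SVP in the gas phase for the hydrogen member, 2.5 kcal/mol, and that for the 4-bromophenyl member, 1.8 kcal/mol, are about the same. Which barriers does the geometry's own level give? The barrier in electronic energy above the reactant at its lowest located minimum at B3LYP-D3(BJ)/def2-SVP in the gas phase for the 4-bromophenyl member, 14.2 kcal/mol, is lower than that for the hydrogen member, 20.0 kcal/mol.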